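`C[C:4]1([OH:9])ON[CH:2]=[N:8]1`

A methyl group and a hydroxyl group sit on C4, and one hydrogen sits on C2, in the reactant of `C[C:4]1([OH:9])ON[CH:2]=[N:8]1>>C[C:4]1=[N:8][CH:2]([OH:9])NO1`. The class of this step gathers steps that start from one molecule, drawn from a public data set and recomputed at one level, in each of which, as here, a carbon-oxygen bond forms, a carbon-oxygen bond breaks, a carbon-nitrogen single bond becomes a double bond and a carbon-nitrogen double bond becomes a single bond. The class takes in which changing bonds share an atom and leaves out all else in a structure; in size the members go up to 9 non-hydrogen atoms. The reactant is a five-membered ring that runs from C4 through the ring oxygen and a ring nitrogen bearing hydrogen to C2, then through N8 back to C4. The hydroxyl oxygen is O9, and C4 is also bonded to the ring oxygen and to N8, each by a single bond. C2 is joined to the ring nitrogen by a single bond and to N8 by a double bond. N8 stands between the two reacting carbons and bears no hydrogen. In the step, the C4-O9 bond breaks and the C2-O9 bond forms. C2-N8 drops to a single bond, and C4-N8 rises to a double bond. At the saddle point, C2, N8, C4 and O9 are the ring of four reacting atoms. The product holds a new double bond from C4 to N8, and its hydroxyl group stands on C2, beside one hydrogen. The two barriers told here count from the minimum at the reactant end of the path; in this class one molecule passes through the saddle point; all at B3LYP-D3(BJ)/def2-SVP in the gas phase, the geometries and harmonic frequencies too. At absolute zero the vibrations still hold energy, the zero-point energy; its change up to the saddle point corrects the electronic barrier. This step's barrier goes from 63.5 kcal/mol in electronic energy to 61.4 kcal/mol with zero-point energy: by -2.1 kcal/mol. Four in five of 66 counted steps of the class show a correction from -2.8 kcal/mol to -1.3 kcal/mol, median -2.2 kcal/mol; this step's correction lies inside that range. With 2.2 kcal/mol taken off, the electronic barrier met the barrier with zero-point energy within 0.9 kcal/mol in at least four of five counted steps; the same serves for a further step of the class. Tried on this step: 63.5 kcal/mol with 2.2 kcal/mol taken off comes to 61.3 kcal/mol; the calculation gives 61.4 kcal/mol: 0.1 kcal/mol off, inside the margin.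

How often such an estimate holds was counted on some computed cases of the class; for further cases it may hold less often.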